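In `CCOC(C)(C)[C:8]#[CH:5].C[S:7][OH:4]>>CCOC(C)(C)/[CH:8]=[CH:5]/[S@@:7](C)=[O:4]`, the reacting carbons are the two ends of a carbon-carbon triple bond. C5 is the terminal alkyne carbon and carries one hydrogen; C8 is the inner alkyne carbon and is bonded to a carbon that bears two methyl groups and an ethoxy group. The other molecule is methanesulfenic acid, in which S7 carries a methyl group and O4, and O4 carries H4. The step drawn here, read from left to right, is a syn addition of a sulfenic acid to an alkyne over five centres, giving the vinyl sulfoxide. H4 passes from O4 to C8: the O4-H4 bond breaks and the C8-H4 bond forms. On the terminal carbon, the C5-S7 bond forms. The triple bond C8-C5 of the alkyne becomes the double bond of the product. In the product, S7 bears the methyl group, C5 and O4, and its link to oxygen is drawn as a double bond. The sulfur is drawn with a defined configuration, and the sulfur and the carbon bearing the ethoxy group stand trans across the double bond. The level is B3LYP-D3(BJ)/def2-SVP throughout, and the kind of energy is electronic; no structure was relaxed in a solvent model: each such model acts on the gas-phase geometries as they are; the zero of every barrier is the separated molecules. The barrier of this step is 6.9 kcal/mol in the gas phase, 9.5 kcal/mol in a conductor-like polarizable continuum model of acetonitrile; the shift with the change of medium is +2.6 kcal/mol. Across the 338 steps counted in this class, the median of the shifts is +3.0 kcal/mol, and +2.3 kcal/mol to +3.7 kcal/mol is the span of eight in ten; this step is one of the counted; it lies within that span. As for a further step of this class, its barrier in the gas phase plus 3.0 kcal/mol stands for the one in the conductor-like model of acetonitrile; the margin that goes with the estimate is 0.7 kcal/mol, the farthest that the span runs from its median; the margin is as wide as the shift scatters in the class and says nothing of a model's accuracy. Worked through for this step, 6.9 kcal/mol plus 3.0 kcal/mol equals 9.9 kcal/mol, and the calculation in the conductor-like model of acetonitrile has 9.5 kcal/mol, and that leaves 0.4 kcal/mol, inside the margin; had nothing been added, 2.6 kcal/mol would lie between the two.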